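Let us start with what is drawn. On one side of the board we have `[CH:3]#[N+:1][NH-:8]`, three heavy atoms in a row: C3 carries one hydrogen, N1 in the middle carries the formal positive charge, and N8 at the other end carries a hydrogen and the formal negative charge. On the other side we have `CC/[CH:2]=[CH:4]/[N+](=O)[O-]`, an alkene whose two carbons bear different groups. An ethyl group sits on C2, and a nitro group sits on C4. The product is `CC[C@@H:2]1[CH:3]=[N:1][NH:8][C@H:4]1[N+](=O)[O-]`, a ring of five atoms in which the ethyl and nitro groups stand on neighbouring ring carbons.

Now we read off the bonds. C3-C2 forms, and N8-C4 forms, so the two ends of the three-atom partner each find one alkene carbon. Inside the partners, C3-N1 is drawn as a triple bond at the start and as a double bond in the ring, and C2-C4 drops to a single bond. The reacting atoms C3, N1, N8, C4 and C2 make up a ring of five atoms at the transition state.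

That leaves us with questions for the path. Where do the atoms of the two new bonds stand at the start of the stretch in which the bonds change? How high is the barrier, and where along that stretch does the transition state lie? Do the two new bonds change together or one after the other? And where do we end up?

Before any number goes on the board, two conventions. For the energies, energies are given in electronic energy at B3LYP-D3(BJ)/def2-SVP in the gas phase, unless something else is named, and a barrier is counted from the complex of the two partners. For the bonds, the bond orders are of Wiberg's kind, in the IAO basis.

We begin at the reactant end and look at the two gaps that have to close, carbon to carbon and nitrogen to carbon: at 3% of the stretch of the path in which the bonds change the electronic energy at B3LYP-D3(BJ)/def2-SVP in the gas phase is 4.5 kcal/mol above the complex of the two partners, with C3-C2 at 2.66 Å (bond order 0.07), N8-C4 at 2.77 Å (0.04).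

Next we look for the top of the profile. In the calculation, the transition state comes at 33% of the stretch of the path in which the bonds change. There the path has a barrier in electronic energy above the complex of the two partners at B3LYP-D3(BJ)/def2-SVP in the gas phase that comes to 8.7 kcal/mol. A second energy on the same geometry yields a barrier in electronic energy above the complex of the two partners at ωB97M-V/def2-TZVP//B3LYP-D3(BJ)/def2-SVP in the gas phase that comes to 9.6 kcal/mol.

Then the question of sequence, for which we watch both new bonds over the whole stretch. Along the path C3-C2 changes before N8-C4.

What remains is the product end, where we look again at the same two distances and their bond orders in the closed ring: at 99% of the stretch of the path in which the bonds change the electronic energy at B3LYP-D3(BJ)/def2-SVP in the gas phase is 47.7 kcal/mol below the complex of the two partners, with C3-C2 at 1.53 Å (bond order 0.98), N8-C4 at 1.55 Å (0.95).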